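What has to be known first about `C[C:7](C)=[O+:4][O-:2].CC(C)C[NH:9]C>>CC(C)C[N:9](C)[C:7](C)(C)[O:4][OH:2]` is where the frontier orbitals of the two molecules lie. The step drawn here, read from left to right, is an addition of an N-H bond across a carbonyl oxide. Here partner A is `C[C:7](C)=[O+:4][O-:2]`, which bears O2, O4 and C7, and partner B is `C[NH:9]CC(C)C`, which bears H9 and N9. The calculation places the HOMO of partner A at -6.0 eV at B3LYP-D3(BJ)/def2-SVP and the LUMO of partner A at -1.6 eV at B3LYP-D3(BJ)/def2-SVP. Partner B has the HOMO of partner B at -5.8 eV at B3LYP-D3(BJ)/def2-SVP and the LUMO of partner B at 1.3 eV at B3LYP-D3(BJ)/def2-SVP. Which pairing of an occupied orbital with an empty one is the closer? The gap from the HOMO of partner A to the LUMO of partner B at B3LYP-D3(BJ)/def2-SVP, 7.3 eV, is larger than the gap from the HOMO of partner B to the LUMO of partner A at B3LYP-D3(BJ)/def2-SVP, 4.1 eV.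

That settles nothing yet about the bonds, so the drawing comes next. C7-N9 forms, O2-H9 forms and N9-H9 breaks, while C7-O4 drops to a single bond. C7 bears two methyl groups, and N9 bears a methyl group and an isobutyl group. O4 stands between C7 and O2, with a positive formal charge on O4 and a negative one on O2. What has to be asked of the saddle point? How long is each of the reacting bonds there, how far has each come, and which motion carries the system across?

Bond length is one measure and bond order a second, and by bond order is meant the Wiberg bond order in the IAO basis, by charge the IAO charge, at B3LYP-D3(BJ)/def2-SVP. The optimised saddle point has a single imaginary frequency of 135i cm-1 and C7-N9 at 2.20 Å and O2-H9 at 1.89 Å and N9-H9 at 1.04 Å at the transition state. Which bonds take part in that motion? Of the stretching of the three forming and breaking bonds in the imaginary mode, C7-N9 makes up 70%, and of the stretching of the three forming and breaking bonds in the imaginary mode, O2-H9 makes up 30%. How far has each bond come? C7-N9 stands at 27% of its change in bond order at the transition state, while O2-H9 stands at 4% of its change in bond order. For the bond that has to break, N9-H9 stands at 5% of its change in bond order. At the transition state, O2-H9 is less advanced than C7-N9. Where on the path does this put the saddle point? On average the three forming and breaking bonds stand at 12% of their change in bond order at the transition state, and this is an early transition state.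

Has electron density actually left the nitrogen by then? The calculation shows -0.40 e on N9 at the reactant end of the path and -0.31 e on N9 at the transition state. At the terminal oxygen the figures are -0.48 e on O2 at the reactant end of the path and -0.54 e on O2 at the transition state.

What does it cost to bend each partner into shape, and what is paid back? The setting, unless another is named: electronic energy, PBE0-D3(BJ)/def2-TZVP//B3LYP-D3(BJ)/def2-SVP, the gas phase, with a barrier measured from the separated molecules. For the bending, the electronic distortion energy of partner B at B3LYP-D3(BJ)/def2-SVP in the gas phase, 3.1 kcal/mol, is smaller than that of partner A, 10.8 kcal/mol. Against that cost stands an electronic interaction energy of -24.2 kcal/mol between the two distorted partners at the transition state at B3LYP-D3(BJ)/def2-SVP in the gas phase.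

How high, then, is the barrier? From the complex, the climb comes to a 2.7 kcal/mol barrier in electronic energy above the complex of the two partners at PBE0-D3(BJ)/def2-TZVP//B3LYP-D3(BJ)/def2-SVP in the gas phase. The same saddle point, taken from the other starting point, gives a -5.3 kcal/mol barrier in electronic energy above the separated molecules at PBE0-D3(BJ)/def2-TZVP//B3LYP-D3(BJ)/def2-SVP in the gas phase. Counted from the separated molecules this barrier is negative: the two first bind to a complex 8.0 kcal/mol below them, and the saddle point still lies below where they started. And where does the step end? The calculation closes it with a reaction energy that comes to -39.3 kcal/mol in electronic energy between the separate, relaxed molecules of the two sides at PBE0-D3(BJ)/def2-TZVP//B3LYP-D3(BJ)/def2-SVP in the gas phase.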